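Bonds to make and break, by atom label, start from this drawing: `CC[C:2]#[N+:4][N-:5]C.CC(C)[C:9]#[CH:3]>>CC[c:2]1[n:4][n:5](C)[c:9](C(C)C)[cH:3]1`. As drawn, from left to right, this step is a 1,3-dipolar cycloaddition of a nitrile imine to an alkyne. Two bonds form, C2-C3 and N5-C9, and none breaks. The nitrile imine `CC[C:2]#[N+:4][N-:5]C` brings C2, N4 and N5 in a chain: C2 carries an ethyl group and a triple bond to N4, N4 has the formal plus charge, and N5 has the formal minus charge and a methyl group. The alkyne `[CH:3]#[C:9]C(C)C` brings C3 and C9, joined by a triple bond; C3 is the terminal carbon with its hydrogen, and C9 carries an isopropyl group. C2-C3 joins the ethyl-bearing carbon to the terminal alkyne carbon, and N5-C9 joins the methylated nitrogen to the carbon with the isopropyl group. In the product `CC[c:2]1[cH:3][c:9](C(C)C)[n:5](C)[n:4]1` these five atoms make a five-membered ring with no formal charges, and N4 is the one ring atom with neither a substituent nor a hydrogen. C2-N4 and C3-C9, each drawn triple on the left, are ring bonds on the right. Each barrier stands above the separated molecules; no structure was relaxed in a solvent model: each such model acts on the gas-phase geometries as they are; all barriers rest on electronic energies from B3LYP-D3(BJ)/def2-SVP. For this step the calculation gives a barrier of 3.6 kcal/mol in the gas phase and of 5.7 kcal/mol in a conductor-like polarizable continuum model of acetonitrile; the shift with the change of medium is +2.1 kcal/mol. With 341 steps of this class counted, the median of the shifts is +2.1 kcal/mol, and +1.3 kcal/mol to +3.1 kcal/mol is the span of eight in ten; this step belongs to those counted and lies within that span. For a further step that belongs to this class, add 2.1 kcal/mol to the value in the gas phase, and the result estimates that step's barrier in the conductor-like model of acetonitrile; the margin that goes with the estimate is 1.0 kcal/mol, the farthest that the span runs from its median; no error of a continuum model is in that margin, only the spread of the shift. Put to this step, the rule gives 3.6 kcal/mol plus 2.1 kcal/mol, or 5.7 kcal/mol: to the tenth the barrier computed in the conductor-like model of acetonitrile; without the 2.1 kcal/mol of the rule the gap is 2.1 kcal/mol.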